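In `c1coc(/[CH:7]=[CH:5]/[CH2:2][N:4]=[N+:9]=[N-:8])c1` a furan ring sits on C7, and C7 is joined by a double bond to C5. C5 is joined to the methylene carbon C2, and C2 carries the azide group through N4. The chain of three nitrogens runs N4, N9, N8, with N8 at its free end. In `c1coc([C@@H:7]([N:8]=[N+:9]=[N-:4])[CH:5]=[CH2:2])c1` the furan ring still sits on C7, but C7 now carries the azide group through N8, and the carbon chain ends in a terminal double bond between C5 and C2.

As drawn, from left to right, this step is a [3,3]-sigmatropic shift of an allylic azide (Winstein rearrangement).

Read from the two drawings, N8-C7 forms and N4-C2 breaks in the same step. C5-C7 drops to a single bond and C2-C5 rises to a double bond. How high is the saddle point that connects these two structures? And what does the phrase "the barrier" refer to, given that one saddle point can be quoted in several kinds of energy? Does the figure move when zero-point energy enters, when thermal terms enter, when the low modes are treated differently, or when the standard state changes?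

To fix the terms, the level is ωB97M-V/def2-TZVP//B3LYP-D3(BJ)/def2-SVP in the gas phase and the energies are given in electronic energy, unless something else is named; a barrier is counted from the reactant at its lowest located minimum. On this footing the step faces a 28.8 kcal/mol barrier in electronic energy above the reactant at its lowest located minimum at ωB97M-V/def2-TZVP//B3LYP-D3(BJ)/def2-SVP in the gas phase. Each further kind of energy is placed against that starting figure.

Going from electronic energy to electronic energy with zero-point energy at B3LYP-D3(BJ)/def2-SVP in the gas phase lowers the barrier, counted from the reactant at its lowest located minimum, by 1.5 kcal/mol. The step then faces a 27.3 kcal/mol barrier in electronic energy with zero-point energy above the reactant at its lowest located minimum at ωB97M-V/def2-TZVP//B3LYP-D3(BJ)/def2-SVP in the gas phase.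

Going from electronic energy to enthalpy at B3LYP-D3(BJ)/def2-SVP in the gas phase lowers the barrier, counted from the reactant at its lowest located minimum, by 1.8 kcal/mol. Here the saddle point carries a 27.0 kcal/mol barrier in enthalpy above the reactant at its lowest located minimum at ωB97M-V/def2-TZVP//B3LYP-D3(BJ)/def2-SVP in the gas phase.

Free energy follows, at first with the harmonic treatment, which yields a 28.6 kcal/mol barrier in free energy (harmonic, 1 atm) above the reactant at its lowest located minimum at ωB97M-V/def2-TZVP//B3LYP-D3(BJ)/def2-SVP in the gas phase. Going from electronic energy to free energy (harmonic, 1 atm) at B3LYP-D3(BJ)/def2-SVP in the gas phase moves the barrier, counted from the reactant at its lowest located minimum, by 0.2 kcal/mol, which counts as about the same.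

The treatment of the low modes is the next choice. After Grimme, the step faces a 28.0 kcal/mol barrier in free energy (low modes after Grimme, 1 atm) above the reactant at its lowest located minimum at ωB97M-V/def2-TZVP//B3LYP-D3(BJ)/def2-SVP in the gas phase. Going from electronic energy to free energy (low modes after Grimme, 1 atm) at B3LYP-D3(BJ)/def2-SVP in the gas phase moves the barrier, counted from the reactant at its lowest located minimum, by 0.8 kcal/mol, which counts as about the same.

The standard state of a dissolved species is the fixed reference concentration at which its free energy is quoted. With that reference, the harmonic treatment yields a 28.6 kcal/mol barrier in free energy (harmonic, 1 M) above the reactant at its lowest located minimum at ωB97M-V/def2-TZVP//B3LYP-D3(BJ)/def2-SVP in the gas phase. The low-mode treatment on the same footing yields a 28.0 kcal/mol barrier in free energy (low modes after Grimme, 1 M) above the reactant at its lowest located minimum at ωB97M-V/def2-TZVP//B3LYP-D3(BJ)/def2-SVP in the gas phase.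

Where does the step lead? The step ends with a reaction energy in electronic energy between the minima at the two ends of the path at ωB97M-V/def2-TZVP//B3LYP-D3(BJ)/def2-SVP in the gas phase that comes to 5.8 kcal/mol. The other level gives a reaction energy in electronic energy between the minima at the two ends of the path at B3LYP-D3(BJ)/def2-SVP in the gas phase that comes to 8.6 kcal/mol.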